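`C=[N+:9](/C(O)=[C-:1]/C)[CH3:4]`

Two bonds are at stake here: C4-N9 has to break and C4-C1 has to form. Drawn out, the starting material is `C=[N+:9](/C(O)=[C-:1]/C)[CH3:4]` and the product is `C=[N:9]C(O)=[C:1](C)[CH3:4]`. C4 is a methyl group. In the starting material it sits on N9, which carries the formal positive charge and is also double bonded to a methylene end. N9 is attached to the carbon that bears the hydroxyl group, and that carbon is double bonded to C1, the carbon with the formal negative charge and a methyl group of its own. So the methyl carbon C4 travels from the nitrogen across one intervening carbon to the carbon beyond it. In the product both formal charges are gone, N9 is a neutral imine nitrogen, and C1 holds two methyl groups.

The drawings leave several things open. How high is the hill that the migrating methyl group has to cross? Where along the way does the top lie? How tightly is C4 held by either neighbour at that moment? And does the path contain any resting place between the two ends?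

Some conventions come ahead of any figure. For the energies, barriers are counted from the minimum at the reactant end of the path; unless something else is named they are given in electronic energy, in the gas phase, at B3LYP-D3(BJ)/def2-SVP. For the bonding, the bond orders are of Wiberg's kind, in the IAO basis and the charges are IAO charges.

On the question of a resting place, the path has a single stage. That leaves one summit to find, and the transition state comes at 34% of the stretch of the path in which the bonds change. The thing to look at there is the methyl carbon itself, with its distance to the nitrogen on one side and to the carbanion carbon on the other. In the optimised structures, 34% into the stretch of the path in which the bonds change, the electronic energy at B3LYP-D3(BJ)/def2-SVP in the gas phase stands at 43.9 kcal/mol above the minimum at the reactant end of the path; C4-C1 is 2.37 Å long (bond order 0.44), C4-N9 is 2.00 Å long (0.44). As a description of that summit, judged by how far the bond changes have come, the transition state is central.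

For the height of the hill, the path's own top corresponds to a 43.9 kcal/mol barrier in electronic energy above the minimum at the reactant end of the path at B3LYP-D3(BJ)/def2-SVP in the gas phase. A single-point check on the same geometries yields a 46.5 kcal/mol barrier in electronic energy above the minimum at the reactant end of the path at ωB97M-V/def2-TZVP//B3LYP-D3(BJ)/def2-SVP in the gas phase.

How each bond gets on by its own count can be stated separately. For the old bond, C4-N9 is half changed at 31% of the stretch of the path in which the bonds change. For the new one, C4-C1 is half changed at 40% of that stretch.

What remains is the product side of the summit. Near the end of the stretch the points of interest are how close C4 has come to its new carbon partner, what is left of its tie to the nitrogen, and where the energy stands against the starting minimum. The computed path has this: 95% into the stretch of the path in which the bonds change, the electronic energy at B3LYP-D3(BJ)/def2-SVP in the gas phase stands at 12.6 kcal/mol below the minimum at the reactant end of the path; C4-C1 is 1.90 Å long (bond order 0.94), C4-N9 is 2.38 Å long (0.02).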